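Question: what does the step `[CH2:7]=[S+:4][O-:6].O=C(c1ccco1)[CH:1]=[CH2:3]>>O=C(c1ccco1)[C@H:1]1[CH2:7][S:4][O:6][CH2:3]1` make and break, and where does it stand among the steps of its class?

As drawn, from left to right, this step is a 1,3-dipolar cycloaddition of a sulfine (a thiocarbonyl oxide) to an alkene.

Two bonds have to be made, C7-C1 and O6-C3. Two drawn double bonds, C7-S4 and C1-C3, each drop to a single bond. The sulfine `[CH2:7]=[S+:4][O-:6]` is a chain of three heavy atoms: C7 is a methylene carbon doubly bonded to S4, which carries the formal positive charge, and O6 at the other end carries the formal negative charge. The alkene `[CH2:3]=[CH:1]C(=O)c1ccco1` is a vinyl ketone: C3 is its terminal methylene carbon, and C1 carries one hydrogen and the carbonyl group, whose carbon is bonded to a furan ring at the ring carbon next to the ring oxygen. The product `O=C(c1ccco1)[C@@H:1]1[CH2:3][O:6][S:4][CH2:7]1` is one neutral molecule with a saturated five-membered ring of C1, C7, S4, O6 and C3, in which sulfur and oxygen are neighbours. C7 is a methylene carbon between C1 and S4, and C3 is a methylene carbon between C1 and O6. S4 and O6 carry no formal charge on this side. C1, joined to C7 and C3, bears the carbonyl group and is a stereocentre, drawn as one configuration.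

A reaction energy is the difference between the separate, relaxed molecules of the two sides; the two levels differ in how the energy is computed, not in the structures: the geometries are those of B3LYP-D3(BJ)/def2-SVP; all energies are electronic energies in the gas phase. The reaction energy of this step is -43.9 kcal/mol at B3LYP-D3(BJ)/def2-SVP, -26.9 kcal/mol at B3LYP-D3(BJ)/def2-TZVP; that is a shift of +17.0 kcal/mol. Over 512 counted steps of this class, shifts run from +17.3 kcal/mol to +19.8 kcal/mol in eight cases of ten, with a median of +18.3 kcal/mol; among those counted, this step lies under that span. As to a further step of the class, add 18.3 kcal/mol to its reaction energy at B3LYP-D3(BJ)/def2-SVP to estimate the one at B3LYP-D3(BJ)/def2-TZVP, usually to within 1.5 kcal/mol, that span's farthest reach from its median; the margin is on the shift between the two levels alone, not on how accurate either level is. On this step: -43.9 kcal/mol plus 18.3 kcal/mol gives -25.6 kcal/mol, against -26.9 kcal/mol at B3LYP-D3(BJ)/def2-TZVP, a gap of 1.3 kcal/mol, inside the margin; a step beyond the span's end nearer the median can still lie inside the margin, which is the span's longer side.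

How often such an estimate holds was counted on some computed cases of the class; for further cases it may hold less often.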